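What does the transition state look like when the cyclopentadiene adds to the carbon-carbon double bond of the substrate, and how high is the barrier to it? The reaction as drawn is `N(C(/[CH:5]=[CH:1]/c1c(nc(O)nc1O)C)=O)CCC(=O)NCc1ccc(OC)cc1.[CH:8]1=[CH:6][CH:7]=[CH:3]C1>>[C@@H:3]12[CH:7]=[CH:6][C@H:8]([C@@H:1](c3c(O)nc(nc3C)O)[C@@H:5]2C(=O)NCCC(NCc2ccc(OC)cc2)=O)C1`. The reaction is a Diels-Alder reaction.

The drawn structures set the task. In the substrate, C5 and C1 are joined by a double bond. C5 carries the amide carbonyl group, and C1 carries a ring bearing a methyl group and two hydroxyl groups. That ring has six members, two of them nitrogen. In the cyclopentadiene, C8-C6 and C7-C3 are double bonds, C6-C7 is a single bond, and a methylene group links C3 and C8. In the product, C1-C8 and C5-C3 are new bonds. C5-C1, C8-C6 and C7-C3 each drop to a single bond, and C6-C7 becomes a double bond. OrbMol v2 (a neural network potential) produced both geometries and energies. The potential approximates ωB97M-V/def2-TZVPD. A small network taught on similar steps at the potential's target DFT level corrected geometries and energies alike.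

Do the new bonds have equal lengths at the saddle point? In the calculation, C5-C3 in the transition state, 2.22 Å, is longer than C1-C8, 2.16 Å. Beside these stand C1-C8 at 1.57 Å at the product end and C5-C3 at 1.57 Å at the product end of the path.

What of the electrons at the transition state? Here the charges and the Wiberg bond orders were taken from GFN2-xTB. The forming bonds show a bond order of 0.34 for C1-C8 at the saddle point and a bond order of 0.31 for C5-C3. The bonds drawn double in the reactants stand at a bond order of 1.42 for C5-C1, a bond order of 1.45 for C8-C6 and a bond order of 1.46 for C7-C3. The bond drawn single in the cyclopentadiene shows a bond order of 1.41 for C6-C7.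

Which partner gives electrons? The cyclopentadiene has given up electron density at the saddle point, and the substrate has taken up electron density at the saddle point.

How high is the barrier, and where does the step finish? Numbers mean gas-phase electronic energy, measured from the two partners' complex. This step has a barrier that comes to 22.4 kcal/mol. For the product side, the calculation yields a reaction energy that comes to -17.0 kcal/mol from the first minimum to the last. The start is one located arrangement of the partners, in one conformer, which need not be the lowest. The carbonyl group on the alkene lies under the diene (endo), and the other approach is not told here.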